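The forecaster saw the drawn structures, the bonds that change, the level and the medium, and it saw no number from the calculation. The step as drawn is `COC(=O)[c:7]1[n:3][n:9][cH:1][n:6][n:5]1.Br[C:8]#[CH:2]>>COC(=O)[C@@:7]12[N:3]=[N:9][C@@H:1]([N:6]=[N:5]1)[CH:2]=[C:8]2Br`. The step drawn here, read from left to right, is a Diels-Alder reaction of an azine with an alkyne. Partner A is `COC(=O)[c:7]1[n:3][n:9][cH:1][n:6][n:5]1`, which bears C1, N3, N5, N6, C7 and N9, and partner B is `[CH:2]#[C:8]Br`, which bears C2 and C8.

What can be read from the drawing? The ring of partner A has six atoms, four of them nitrogen. In that ring C7 carries the ester group and C1 carries hydrogen. Partner B carries bromine on C8 and hydrogen on C2. The product joins C7 to C8 and C1 to C2, so two bonds form. C7 and C1 end up linked by three bridges: one through N3 and N9, one through N5 and N6, and one through C2 and C8. N3-N9 and N5-N6 are double bonds in the drawn product, and C2-C8 has dropped from a triple bond to a double bond.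

What should the two new bonds look like at the transition state? The forecaster reasoned that the ester group on C7 would draw the largest coefficient of the empty orbital toward C1. It reasoned that bromine on C8 would leave the filled orbital of partner B largest on C2. It concluded that C1-C2 should be the shorter forming bond and that C7-C8 should be the longer.

How high should the barrier be? The forecaster thought that an alkyne would be a poor partner for this ring. It reasoned that one ester group would activate the ring only in part. It judged that bromine would add small help to partner B as a donor. From these points it guessed a figure for the barrier above the complex of the two partners.

Where on the path should the transition state lie? The forecaster pictured both forming bonds as still long at that point. It expected the ring to be only starting to pucker, so it judged the transition state to be early.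

Now the calculation, and its route from the partners to the adduct. The path has a single stage, and the saddle point on that path has a single imaginary frequency of 471i cm-1.

How long are the new bonds at that saddle point? The optimised structure has C1-C2 measuring 2.09 Å at the transition state, and the forecast of 2.18 Å for C1-C2 is 0.09 Å longer than the calculated value and counts as a hit. The ester-bearing end of the ring comes next, with C7-C8 measuring 2.39 Å. The forecast of 2.42 Å for C7-C8 is 0.03 Å longer than the calculated value and counts as a hit. The motion across the saddle point involves both bonds: C1-C2 makes up 62% of the stretching of the two forming bonds in the imaginary mode, and C7-C8 makes up 38% of the stretching of the two forming bonds in the imaginary mode. The product has C1-C2 measuring 1.48 Å at the product end of the path and C7-C8 measuring 1.49 Å.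

How far has the bonding gone by the saddle point? Bond orders are Wiberg bond orders in the IAO basis and charges are IAO charges, at B3LYP-D3(BJ)/def2-SVP. The new bonds show a bond order of 0.36 for C1-C2 at the transition state and a bond order of 0.23 for C7-C8. Against their end values, C1-C2 has made 35% of its change in bond order, and C7-C8 has made 23% of its change in bond order. The two forming bonds have made 29% of their change in bond order on average. Inside the ring, the nitrogen-nitrogen pair shows a bond order of 1.59 for N5-N6 and a bond order of 1.59 for N3-N9. The ring bonds at the ester end show a bond order of 1.27 for C7-N5 and a bond order of 1.27 for C7-N3. Those at the opposite carbon show a bond order of 1.24 for N6-C1 and a bond order of 1.24 for N9-C1. Partner B has a bond order of 2.45 for C8-C2. As to its place on the path, the blind forecast that the transition state would be early holds: the transition state is early.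

Has charge passed between the partners at this point? Partner A has taken up 0.09 e of charge at the transition state, and partner B has given up 0.09 e of charge at the transition state.

What does the step cost in energy? Energies are given in electronic energy at ωB97M-V/def2-TZVP//B3LYP-D3(BJ)/def2-SVP in the gas phase and a barrier is counted from the complex of the two partners, unless something else is named. The balance of the step is a reaction energy that comes to -40.9 kcal/mol between the minima at the two ends of the path, in electronic energy at ωB97M-V/def2-TZVP//B3LYP-D3(BJ)/def2-SVP in the gas phase. Bending the ring takes 16.1 kcal/mol of electronic energy to distort partner A into its transition-state shape at B3LYP-D3(BJ)/def2-SVP in the gas phase. Partner B needs 12.7 kcal/mol of electronic energy to distort partner B into its transition-state shape at B3LYP-D3(BJ)/def2-SVP in the gas phase. Against these stands an electronic interaction energy of -15.7 kcal/mol between the two distorted partners at the transition state at B3LYP-D3(BJ)/def2-SVP in the gas phase. The 16.1 kcal/mol of electronic energy to distort partner A, the 12.7 kcal/mol of electronic energy to distort partner B and the electronic interaction energy of -15.7 kcal/mol between them add up to the barrier of 13.1 kcal/mol in electronic energy above the separated molecules at B3LYP-D3(BJ)/def2-SVP in the gas phase. From its starting complex, the step carries a barrier that comes to 22.6 kcal/mol above the complex of the two partners, in electronic energy at ωB97M-V/def2-TZVP//B3LYP-D3(BJ)/def2-SVP in the gas phase. The blind forecast of 21.0 kcal/mol for the barrier in electronic energy above the complex of the two partners at ωB97M-V/def2-TZVP//B3LYP-D3(BJ)/def2-SVP in the gas phase lies 1.6 kcal/mol under the calculated value and counts as a hit.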